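A carboxylic acid group and a hydroxymethyl group share one carbon, which also bears a methyl group and a hydroxyl group, in the step `C[C@@:9](O)([C:5](O)=[O:6])[CH2:1]O>>C[C@@:9]1(O)[O:6][C@:5]1(O)[CH2:1]O`. The steps of one class all share one pattern of changing bonds between the same elements; in this step a carbon-carbon bond forms, a carbon-oxygen bond forms, a carbon-carbon bond breaks and a carbon-oxygen double bond becomes a single bond; the members are steps that start from one molecule, taken from two public data sets and computed anew. For the class it counts which bonds change and which of them share an atom, nothing else in the molecule; no member has more than 10 non-hydrogen atoms.

What are the two molecules? The reactant is an open-chain carboxylic acid with two hydroxyl groups. The product is an oxirane, a three-membered ring of two carbons and one oxygen, and both of its ring carbons carry a hydroxyl group.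

What stands at each reacting atom in the reactant? C9 is a quaternary carbon: it bears the methyl group, a hydroxyl group, the acid carbon C5 and the methylene carbon C1. C5 carries a hydroxyl group and the doubly bonded oxygen O6. C1 carries a hydroxyl group of its own.

Which bonds change? C9-C1 breaks, C1-C5 forms, C9-O6 forms, and C5-O6 drops to a single bond. At the saddle point the reacting atoms form a ring of four atoms.

What is new in the product? The ring consists of C9, O6 and C5. Beside the ring oxygen, C9 now bears only its methyl and hydroxyl groups, while C5 bears its hydroxyl group and the hydroxymethyl group that contains C1.

Geometries from B3LYP-D3(BJ)/def2-SVP; on them electronic energies in the gas phase, barriers from the minimum at the reactant end of the path.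

This step's barrier is 72.8 kcal/mol at B3LYP/def2-SVP and 73.2 kcal/mol at B3LYP-D3(BJ)/def2-SVP: it moves by +0.4 kcal/mol. For that change the class's median is -0.1 kcal/mol over 119 steps computed alike; eight of ten lie between -1.0 kcal/mol and +0.4 kcal/mol; this step lies at the upper edge of that span. In the median the class hardly moves, by -0.1 kcal/mol: what matters is the allowance; for a next step computed alike expect the barrier at B3LYP-D3(BJ)/def2-SVP within 0.9 kcal/mol of its barrier at B3LYP/def2-SVP plus the class's median: of the steps counted, eight of ten or more bear that out. This step's own two misses: 0.4 kcal/mol with nothing added, 0.5 kcal/mol with the median added (72.7 kcal/mol against 73.2 kcal/mol); the second is within the allowance; here the barrier at B3LYP/def2-SVP taken as it is lies nearer than the sum. This step is one of the 119 steps counted.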